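A forecaster given only the drawn structures, the bonds that change and the question of barrier and lengths could see which atoms are joined to which; it could see no energy and no distance from the calculation. The reaction as drawn is `O=C1C[C@@H](C/[CH:11]=[N:6]/c2ccc(F)cc2)Sc2c(Cl)ccc(O)c21.C/[CH:7]=[CH:9]/[N:5]1CCC[C@H]1[C:1](=O)[OH:10]>>C[C@@H:7]([C@@H:11](C[C@@H]1CC(=O)c2c(O)ccc(Cl)c2S1)[NH:6]c1ccc(F)cc1)/[CH:9]=[N+:5]1\CCC[C@H]1[C:1](=O)[O-:10]`. The drawing shows an addition of a proline enamine to an imine. Across the drawing, C11-C7 forms, N6-H10 forms and H10-O10 breaks, and the product carries a positive formal charge on N5 and a negative formal charge on O10.

The forecaster reasoned that C7 of the enamine would attack C11 of the imine while the acid group would deliver H10 to N6. It expected the acid group to be attached to N6 by a weak contact in the reactants, so that the partners would be held in an organised cyclic arrangement. The forecaster reasoned that in the gas phase nothing around the molecules could stabilise separating charge, so the proton should move along with carbon-carbon bond formation. It judged the enamine strongly electron rich and the imine activated by the acid, so C11-C7 should be formed to a fair degree but incomplete at the transition state. The forecaster argued that an imine nitrogen would be far more basic than a carbonyl oxygen, so the proton should be shifted toward N6 and lie near the middle of the gap between O10 and N6. On the energy, the forecaster expected some favourable contact between the partners to be lost in the cyclic arrangement, and the substituted imine carbon should add a further cost. It reasoned that concerted acid activation would limit the barrier.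

Now the energies. Energies are gas-phase electronic energy, measured from the partners' complex. The neural network potential OrbMol v2 gave coordinates and energies. For the step as a whole the computation gives a -3.9 kcal/mol reaction energy, between the minima at either end. The climb to the saddle point comes out as a barrier of 14.2 kcal/mol. The blind guess of 11.0 kcal/mol for the barrier lies 3.2 kcal/mol under the calculated value. Just one starting arrangement and conformer of the partners was followed.

The carbon-carbon contact comes next, and the optimised structure has C11-C7 measuring 2.25 Å at the transition state. The guess of 2.05 Å for C11-C7 is 0.20 Å shorter than the calculated value. For comparison, the same pair of atoms shows C11-C7 measuring 1.57 Å at the path's product end.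

Bond orders are of Wiberg's kind, by GFN2-xTB. Around the new carbon-carbon contact, the calculation assigns a C11-C7 bond order of 0.29 in the transition structure and a C9-C7 bond order of 1.44. The nitrogen of the proline ring and the imine give an N5-C9 bond order of 1.37 and a C11-N6 bond order of 1.43. The acid group has an O10-C1 bond order of 1.39, and the proton shows an N6-H10 bond order of 0.72 and an H10-O10 bond order of 0.16.

Then the lengths around the proton. The reactant shows an H10-O10 length of 0.99 Å at the path's reactant end, and the product shows N6-H10 measuring 1.02 Å at the product end of the path. Between these two pictures, the saddle point has an N6-H10 separation of 1.08 Å in the transition state and an H10-O10 distance of 1.49 Å in the transition structure. The forecast of 1.30 Å for H10-O10 is 0.19 Å shorter than the calculated value. The potential was built to copy ωB97M-V in def2-TZVPD. One shift fitted to DFT on like steps lowered the energy of the saddle point by three tenths of a kcal/mol. Electronic energies contain no zero-point energy, and a hydrogen moves in this step.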